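Student: Which number is "the barrier" of this step, when several get quoted for one saddle point?

Tutor: Begin with the drawing: `c1(/C=N/c2sccn2)[c:8](c(cc(/C=C/C(c2sccc2)=O)c1)C)[O-:4].[CH3:1][Br:6]>>s1ccnc1/N=C/c1[c:8](c(C)cc(/C=C/C(=O)c2sccc2)c1)[O:4][CH3:1].[Br-:6]`. O4 bears the negative charge and sits on the ring carbon C8. The ring neighbours of C8 carry a methyl group and a chain with a carbon-nitrogen double bond, and opposite C8 stands a chain with a ketone group. In the other partner, C1 carries three hydrogens and Br6. Across the arrow, O4-C1 forms, C1-Br6 breaks, and Br6 appears as bromide. The drawing shows a displacement of halide from an alkyl halide by an aryloxide.

So how high is the saddle point of this step? In which kind of energy is it given, and from what zero is it counted? Each answer below belongs to one and the same saddle point.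

Throughout, gas-phase electronic energy is meant, counted from the isolated molecules, if nothing else is said. Both geometries and energies were taken from a neural network potential named OrbMol v2. The step then has a 12.1 kcal/mol barrier above the separate molecules, in electronic energy. The path was followed from a single initial conformer.

Now change the kind of energy. In the treatment after Grimme, each vibration's entropy lies between that of a harmonic oscillator and that of a free rotor, the softer vibrations lying closer to the rotor, while zero-point energy and enthalpy stay harmonic. In free energy the step shows a 24.9 kcal/mol barrier above the separate molecules, in free energy (298 K, 1 atm, low modes after Grimme). The barrier counted from the isolated molecules rises by 12.8 kcal/mol as free energy is used instead of electronic energy.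

From where is the barrier counted? Back in electronic energy, the same saddle point stands as a 19.7 kcal/mol barrier above the complex of the two partners, in electronic energy. From the complex of the two partners the electronic barrier is 7.6 kcal/mol higher than from the separated molecules. In free energy the same saddle point stands as a 21.9 kcal/mol barrier above the partners' complex, in free energy. The potential approximates ωB97M-V with def2-TZVPD.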